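The reactant `O=[C:8]1N[CH:1]=[C:2](O)C[O:9]1` is a six-membered ring. Its carbonyl carbon C8 is bonded to a carbonyl oxygen, to the ring nitrogen and to the ring oxygen O9. The nitrogen is bonded to C1, which bears one hydrogen and is drawn with a double bond to C2. C2 carries a hydroxyl group and a methylene group, and that methylene group is bonded to O9.

What has to change to reach `O=[C:8]1N[CH:1]1[C:2]1(O)C[O:9]1`? C8-C1 forms, and with the nitrogen this gives a three-membered ring. C2-O9 forms, and with the methylene carbon this gives a second three-membered ring. C8-O9 breaks. C2-C1 drops to a single bond, and it is what joins the two small rings in the product.

What would one expect from the structures alone? The forecaster reasoned that the hydroxyl-bearing double bond places its nucleophilic character on C1, so that C1 would attack the carbonyl carbon. It expected O9 to leave C8 only after that attack and to be caught by C2 as it leaves. The forecaster pictured one transition state on a path that would still show two phases, carbon-carbon bond making and then the move of the oxygen. The forecaster judged the product to be much higher in energy than the reactant, so that the transition state should look like the product. The barrier was expected to lie above those common for pericyclic reactions.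

Two conventions are needed for the walk along the path. On energies, barriers are counted from the minimum at the reactant end of the path; unless something else is named they are given in electronic energy, in the gas phase, at B3LYP-D3(BJ)/def2-SVP. On bonding, the charges are IAO charges and the bond orders are of Wiberg's kind, in the IAO basis.

Where do the four reacting atoms stand close to the top? The thing to look at is the ring of four atoms made by C8, C1, C2 and O9, with its three changing contacts: 49% into the stretch of the path in which the bonds change, the electronic energy at B3LYP-D3(BJ)/def2-SVP in the gas phase stands at 90.6 kcal/mol above the minimum at the reactant end of the path; C8-C1 is 1.66 Å long (bond order 0.57), C2-O9 is 2.12 Å long (0.20), C8-O9 is 2.16 Å long (0.24).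

Where is the saddle point itself? In the calculation, the transition state lies at 52% of the stretch of the path in which the bonds change. Its position: the blind forecast that the transition state would be late does not hold: judged by how far the bond changes have come, the transition state is central.

How high is it? The path's own summit corresponds to a barrier of 90.9 kcal/mol in electronic energy above the minimum at the reactant end of the path at B3LYP-D3(BJ)/def2-SVP in the gas phase. A single-point energy on the same geometry yields a barrier of 90.7 kcal/mol in electronic energy above the minimum at the reactant end of the path at ωB97M-V/def2-TZVP//B3LYP-D3(BJ)/def2-SVP in the gas phase. The blind forecast of 68.0 kcal/mol for the barrier in electronic energy above the minimum at the reactant end of the path at B3LYP-D3(BJ)/def2-SVP in the gas phase was 22.9 kcal/mol too low.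

What remains to be done beyond the top? The contact to watch now is that between O9 and C2, beside the two bonds at C8: 75% into the stretch of the path in which the bonds change, the electronic energy at B3LYP-D3(BJ)/def2-SVP in the gas phase stands at 83.6 kcal/mol above the minimum at the reactant end of the path; C8-C1 is 1.51 Å long (bond order 0.83), C2-O9 is 1.88 Å long (0.54), C8-O9 is 2.41 Å long (0.06).

Do the bonds change one after the other? For the carbon-carbon bond and the oxygen's new bond, along the path C8-C1 changes before C2-O9. For the oxygen's two bonds, along the path C2-O9 lags behind C8-O9. Regarding the two bonds at C8, the blind forecast that C8-C1 would change before C8-O9 along the path is one that the printed bond orders lean against: they put C8-O9 ahead, though not by enough on every measure for a firm call.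

How many stages does the profile have? The forecast that the path would run in two stages does not hold: the path has a single stage.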